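Student: When somebody quotes "the barrier" for this cycloaddition, which number do they mean?

Tutor: Look at the structures before any number. In `Fc1ccc([C:7]#[N+:5][O-:8])cc1` the carbon C7 carries the fluorophenyl ring and is joined to N5, which bears the oxide oxygen O8. In `C[C:4](Br)=[CH2:9]` the carbon C4 holds a methyl group and a bromine, while C9 is a plain methylene end. The bonds C7-C4 and O8-C9 form, and the reacting atoms make a ring of five atoms at the transition state. The outcome is `C[C@@:4]1(Br)[CH2:9][O:8][N:5]=[C:7]1c1ccc(F)cc1`, with C4 as a carbon that carries four different neighbours.

From the structures alone, a forecaster reasoned that the aryl group conjugated with C7 would steady the starting dipole and push the barrier up somewhat. It reasoned that the bromine should weaken the alkene as a donor, yet that the climb would stay within what this family of additions usually shows. The forecaster expected a strong release of energy, since two pi bonds would be traded for two sigma bonds in an unstressed ring.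

Now a convention is needed: barriers are counted from the separated molecules; unless something else is named they are given in electronic energy, in the gas phase, at ωB97M-V/def2-TZVP//B3LYP-D3(BJ)/def2-SVP. With that fixed, the saddle point stands as a 16.4 kcal/mol barrier in electronic energy above the separated molecules at ωB97M-V/def2-TZVP//B3LYP-D3(BJ)/def2-SVP in the gas phase. On the height, the blind forecast of 13.0 kcal/mol for the barrier in electronic energy above the separated molecules at ωB97M-V/def2-TZVP//B3LYP-D3(BJ)/def2-SVP in the gas phase was 3.4 kcal/mol too low. The overall change comes out as a -47.4 kcal/mol reaction energy in electronic energy between the separate, relaxed molecules of the two sides at ωB97M-V/def2-TZVP//B3LYP-D3(BJ)/def2-SVP in the gas phase. The blind forecast of -45.0 kcal/mol for the reaction energy in electronic energy between the separate, relaxed molecules of the two sides at ωB97M-V/def2-TZVP//B3LYP-D3(BJ)/def2-SVP in the gas phase was 2.4 kcal/mol too high.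

Next, walk through the kinds of energy. As a start, going from electronic energy to electronic energy with zero-point energy at B3LYP-D3(BJ)/def2-SVP in the gas phase moves the barrier, counted from the separated molecules, by 0.7 kcal/mol, which counts as about the same. Going from electronic energy to enthalpy at B3LYP-D3(BJ)/def2-SVP in the gas phase moves the barrier, counted from the separated molecules, by 0.3 kcal/mol, which counts as about the same. With the entropy term included, going from electronic energy to free energy (harmonic, 1 atm) at B3LYP-D3(BJ)/def2-SVP in the gas phase raises the barrier, counted from the separated molecules, by 13.2 kcal/mol. Changing the standard state leads to a 27.7 kcal/mol barrier in free energy (harmonic, 1 M) above the separated molecules at ωB97M-V/def2-TZVP//B3LYP-D3(BJ)/def2-SVP in the gas phase.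

The treatment of low modes after Grimme lets each vibration's entropy lie between that of a harmonic oscillator and that of a free rotor, closer to the rotor the softer the vibration is, while zero-point energy and enthalpy stay harmonic. Applied to this saddle point, it yields a 28.6 kcal/mol barrier in free energy (low modes after Grimme, 1 M) above the separated molecules at ωB97M-V/def2-TZVP//B3LYP-D3(BJ)/def2-SVP in the gas phase.

Finally, ask where the count begins. The two molecules can meet in a complex, and from there the calculation finds a 22.6 kcal/mol barrier in electronic energy above the complex of the two partners at ωB97M-V/def2-TZVP//B3LYP-D3(BJ)/def2-SVP in the gas phase. At the level of the geometry, counted from the complex of the two partners the barrier in electronic energy at B3LYP-D3(BJ)/def2-SVP in the gas phase is 8.4 kcal/mol higher than counted from the separated molecules. The depth of the complex is no sharp number here: in a double-zeta basis close partners borrow each other's basis functions, and that lowers both the complex and the transition state by a few kcal/mol against the separated molecules.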